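`C[C@H:4]1[CH:5]=[C:3](c2ccncc2)[CH2:9][S:2]1(=O)=O>>C/[CH:4]=[CH:5]/[C:3](c1ccncc1)=[CH2:9].O=[S:2]=O`

`C[C@H:4]1[CH:5]=[C:3](C2CCC2)[CH2:9][S:2]1(=O)=O>>C/[CH:4]=[CH:5]/[C:3](C1CCC1)=[CH2:9].O=[S:2]=O`

One class holds both reactions shown: taken from left to right as drawn, either one is a cheletropic loss of sulfur dioxide from a 3-sulfolene to a diene.

One group is exchanged between the two reactions: C3 carries a 4-pyridyl group in the 4-pyridyl member and a cyclobutyl group in the cyclobutyl member. The 4-pyridyl group is a six-membered ring with one nitrogen atom, bonded to C3 through the ring carbon opposite that nitrogen; the cyclobutyl group is a four-membered ring of carbon atoms. The left-hand side of each reaction holds one molecule, a five-membered ring of S2, C4, C5, C3 and C9, with two oxygen atoms on S2, a methyl group on C4 and a double bond between C5 and C3. The right-hand side holds two molecules: sulfur dioxide, formed by S2 and its two oxygen atoms, and an open-chain diene running C4, C5, C3, C9. C4-S2 and C9-S2 break, so the ring is gone and S2 has no bond to carbon. C4-C5 rises to a double bond, C3-C9 rises to a double bond, and C5-C3 drops to a single bond. On both sides the exchanged group stands on C3, the atom shared by C5-C3 and C3-C9. C3 is next to C9, the atom that holds C9-S2 on the left-hand side.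

The reaction energies compared are electronic ones, for the gas phase; for both members the reaction energy is taken between the separate, relaxed molecules of the two sides, right-hand side less left-hand side; lower means further towards the negative; at 1.0 kcal/mol or less apart, two reaction energies are too close to call; structures are not part of the comparison: reactants and products are those optimised at B3LYP-D3(BJ)/def2-SVP for both levels.

The reaction energies at M06-2X/def2-TZVP are 17.2 kcal/mol (the 4-pyridyl member) and 17.9 kcal/mol (the cyclobutyl member), 0.7 kcal/mol from each other: no lower member is named.

For the reaction energy at ωB97M-V/def2-TZVP the calculation returns 17.7 kcal/mol for the 4-pyridyl member and 18.8 kcal/mol for the cyclobutyl member; the two differ by 1.1 kcal/mol, with the 4-pyridyl member the lower.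

The cyclobutyl member's reaction energy less the 4-pyridyl member's equals the energy of an exchange on paper, in which the cyclobutyl member's reaction runs forwards and the 4-pyridyl member's backwards.

Putting ωB97M-V/def2-TZVP in place of M06-2X/def2-TZVP shifts the 4-pyridyl member's reaction energy by +0.5 kcal/mol and the cyclobutyl member's by +0.9 kcal/mol; the difference reads +0.7 kcal/mol at M06-2X/def2-TZVP and +1.1 kcal/mol at ωB97M-V/def2-TZVP and so changes by 0.4 kcal/mol.

The count for this class covers 397 pairs built from 293 reactions: a pair's difference changes by a median of 0.2 kcal/mol, against 0.9 kcal/mol for a reaction energy alone, both as sizes; in eight pairs out of ten the change is 0.5 kcal/mol or less; ranking is possible at M06-2X/def2-TZVP for 300 pairs: at ωB97M-V/def2-TZVP the ranking comes out the same in 285, opposite in none, too close to call in 15; the pairs counted for the class include this pair.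

If a further pair from the class is to be judged, the difference at M06-2X/def2-TZVP is kept as the estimate at ωB97M-V/def2-TZVP, with 0.5 kcal/mol either way covering eight cases out of ten; in 285 of the 300 ranked pairs the lower member stays the same; single reaction energies are shifted at least twice as much, 0.9 kcal/mol against 0.2 kcal/mol in the median; whether either level is right in itself, these counts do not say.

The rule, applied to this pair, misses by 0.4 kcal/mol, within the 0.5 kcal/mol allowed; no ranking can be given at M06-2X/def2-TZVP; at ωB97M-V/def2-TZVP the 4-pyridyl member is the lower.

How often such an estimate holds was counted on some computed cases of the class; for further cases it may hold less often.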